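`[Pd+:6](<-[P:2](C(C)(C)C)(c1ccccc1-c1ccccc1)C(C)(C)C)(<-[OH:4][B-:5]1([c:3]2ccc(cc2)F)OCCO1)[c:1]1c(S[C@H]2CC(N2)=O)ccc(F)c1`

Two aryl groups meet in this step. A para-fluorophenyl ring sits on boron at B5 through C3, and a second fluorinated ring sits on palladium at Pd6 through C1. Here is the step: `[Pd+:6](<-[P:2](C(C)(C)C)(c1ccccc1-c1ccccc1)C(C)(C)C)(<-[OH:4][B-:5]1([c:3]2ccc(cc2)F)OCCO1)[c:1]1c(S[C@H]2CC(N2)=O)ccc(F)c1>>[Pd:6]([c:3]1ccc(F)cc1)(<-[P:2](C(C)(C)C)(C(C)(C)C)c1c(-c2ccccc2)cccc1)(<-[OH:4][B:5]1OCCO1)[c:1]1cc(F)ccc1S[C@H]1CC(=O)N1`. Look at the ring on Pd6: beside C1 it carries a sulfur, and its fluorine sits para to that sulfur. The sulfur leads to a four-membered lactam ring, joined at the stereogenic carbon next to the ring nitrogen. What else sits on the metal? Pd6 carries biphenylyl di-tert-butylphosphine through P2. B5 holds the hydroxyl oxygen O4, which also gives both electrons to Pd6, and the oxygens of a five-membered ring with an ethylene bridge. The drawing puts a positive charge on Pd6 and a negative charge on B5 at the start, and neither charge appears at the end. Which bonds change? Pd6-C3 forms and C3-B5 breaks. Where does the moving group begin? At the start C3 is bound to B5 and already reaches the fourth site on Pd6. What kind of step is this? The change drawn is a transmetalation from boron to palladium. What shape do the atoms take along the way, and what does the passage cost? The structures and energies were computed with OrbMol v2, a neural network potential. How do the atoms on the metal sit at the top of the path? At the transition state the four atoms on Pd6 pair off, C3 across from P2 and O4 across from C1. At the transition state the angle P2-Pd6-C3 is 169°, after the step 174°. How far along is the moving aryl group? Pd6-C3 comes to 2.16 Å at the saddle point, against 2.40 Å before the step and 2.02 Å after the step. C3-B5 runs from 1.63 Å before the step to 1.89 Å at the transition state. What happens around it? B5-O4 is 1.55 Å before the step, 1.47 Å at the saddle and 1.38 Å after the step. Before the step the angle C1-Pd6-C3 is 103°, at the saddle point 89°, after the step 80°. And the bonds that stay on the metal? At the saddle point Pd6-P2 comes to 2.39 Å; it is 2.34 Å before the step and 2.51 Å after the step. Pd6-O4 is 2.10 Å before the step and 2.14 Å in the transition structure. The potential was fitted to ωB97M-V with def2-TZVPD. Now you can turn to the energies. The measure is gas-phase electronic energy, from the starting minimum. The path passes through a saddle point 6.0 kcal/mol above the start. One starting conformer lies behind the barrier. The step ends 12.1 kcal/mol below its start, giving 18.1 kcal/mol for the reverse step. Just this step of the cycle was computed.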